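Let us start with the bonds. In `O=[C:2]1[NH:7]C[C@@H:6]1[CH3:3]` three bonds break: C6-H6 breaks, C3-C6 breaks, and N7-C2 breaks. Two bonds form: C3-H6 forms, and C6-N7 forms. We read the labels off the drawing. C6 is the ring carbon that carries both the hydrogen H6 and the methyl carbon C3, and it is bonded to the carbonyl carbon C2. N7 is bonded to C2 on one side and to the ring methylene on the other, so the reactant is a ring of four atoms.

What comes out? H6 and C3 leave C6 as methane, `C`. The nitrogen lets go of the carbonyl carbon and attaches to C6, so the methylene, N7 and C6 now make a ring of three atoms, and C2 is left outside that ring, with a double bond to oxygen and a double bond to C6, as drawn in `O=C=C1CN1`. The whole step is `O=[C:2]1[NH:7]C[C@@H:6]1[CH3:3]>>[CH4:3].O=[C:2]=[C:6]1C[NH:7]1`.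

So five bonds change in this one step. How high is the saddle point for that? And how much does the answer move when we keep the geometries and change the level?

We need a convention before any number goes on the board: energies are given in electronic energy at B3LYP-D3(BJ)/def2-SVP in the gas phase, unless something else is named, and a barrier is counted from the minimum at the reactant end of the path.

For the climb, the calculation gives a barrier in electronic energy above the minimum at the reactant end of the path at B3LYP-D3(BJ)/def2-SVP in the gas phase that comes to 99.3 kcal/mol. For the far side of the path it gives a 66.0 kcal/mol reaction energy in electronic energy between the minima at the two ends of the path at B3LYP-D3(BJ)/def2-SVP in the gas phase.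

Now we go through the other levels by name. Next on the board comes a barrier in electronic energy above the minimum at the reactant end of the path at M06-2X/def2-TZVP//B3LYP-D3(BJ)/def2-SVP in the gas phase that comes to 100.8 kcal/mol. Against the geometry's own level, in electronic energy in the gas phase, the change from B3LYP-D3(BJ)/def2-SVP to M06-2X/def2-TZVP//B3LYP-D3(BJ)/def2-SVP raises the barrier, counted from the minimum at the reactant end of the path, by 1.5 kcal/mol. The products' side here shows a 61.8 kcal/mol reaction energy in electronic energy between the minima at the two ends of the path at M06-2X/def2-TZVP//B3LYP-D3(BJ)/def2-SVP in the gas phase.

Then the third level, for which the calculation gives a barrier in electronic energy above the minimum at the reactant end of the path at ωB97M-V/def2-TZVP//B3LYP-D3(BJ)/def2-SVP in the gas phase that comes to 100.5 kcal/mol. Set beside our starting number, in electronic energy in the gas phase, the change from B3LYP-D3(BJ)/def2-SVP to ωB97M-V/def2-TZVP//B3LYP-D3(BJ)/def2-SVP raises the barrier, counted from the minimum at the reactant end of the path, by 1.1 kcal/mol. For the two ends of the path the calculation gives a 65.7 kcal/mol reaction energy in electronic energy between the minima at the two ends of the path at ωB97M-V/def2-TZVP//B3LYP-D3(BJ)/def2-SVP in the gas phase.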